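Which carbon of the triple bond ends up holding the sulfur when these two molecules react, and how high is the barrier each way?

Let us begin with what the two routes have in common. Both start from the same pair, `CC(C)(c1ccc(F)cc1)[C:7]#[CH:6]` and `C[S:1][OH:8]`. In the first molecule the triple bond joins C6, which carries a hydrogen, to C7, which carries the carbon with two methyl groups and the fluorophenyl ring. In the second molecule, S1 holds a methyl group and O8, and O8 holds H8. On either route O8-H8 breaks, H8 moves onto one carbon of the triple bond, S1 attaches to the other carbon, and O8 stays on sulfur, drawn with a double bond to it. C6-C7 ends up drawn as a double bond.

The routes part over which carbon takes which atom. One route is `CC(C)(c1ccc(F)cc1)[C:7]#[CH:6].C[S:1][OH:8]>>CC(C)(c1ccc(F)cc1)[C:7](=[CH2:6])[S@@:1](C)=[O:8]`: C7-S1 forms and C6-H8 forms, and the product is `[CH2:6]=[C:7]([S@@:1](C)=[O:8])C(C)(C)c1ccc(F)cc1`, where C6 has become a methylene end. The other route is `CC(C)(c1ccc(F)cc1)[C:7]#[CH:6].C[S:1][OH:8]>>CC(C)(c1ccc(F)cc1)/[CH:7]=[CH:6]/[S@:1](C)=[O:8]`: C6-S1 forms and C7-H8 forms, giving `C[S@](=O)/C=C/C(C)(C)c1ccc(F)cc1`, where sulfur and the carbon with the two methyl groups stand at opposite ends of the double bond.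

Three questions are open. How far have the changing bonds come at each transition state? How high is each barrier, counted from one common zero? And what tells the two transition states apart?

Take the geometry of the saddle points, and note for the charges further on that by bond order is meant the Wiberg bond order in the IAO basis, by charge the IAO charge, at B3LYP-D3(BJ)/def2-SVP. On the route that puts sulfur on C7, the optimised structure has C6-H8 at 1.46 Å and C7-S1 at 2.37 Å and O8-H8 at 1.15 Å at the transition state of the sulfur at more substituted carbon path. On the route that puts sulfur on C6, the saddle point shows C7-H8 at 1.46 Å and C6-S1 at 2.35 Å and O8-H8 at 1.16 Å at the transition state of the sulfur at less substituted carbon path. In each list the first two bonds are the new ones and the third is the one that breaks.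

Now the heights. Unless something else is named, barriers are counted from the separated molecules and given in electronic energy, in the gas phase, at ωB97M-V/def2-TZVP//B3LYP-D3(BJ)/def2-SVP. In the calculation, from the sulfur at less substituted carbon path to the sulfur at more substituted carbon path the barrier in electronic energy above the separated molecules at ωB97M-V/def2-TZVP//B3LYP-D3(BJ)/def2-SVP in the gas phase goes down by 5.0 kcal/mol, from 15.0 kcal/mol to 10.0 kcal/mol. The sulfur at more substituted carbon path is favoured over the sulfur at less substituted carbon path, of the paths computed.

Next come the transition states themselves, one question at a time. Where does each stand along its path? The transition state of the sulfur at more substituted carbon path is central, while the transition state of the sulfur at less substituted carbon path is early. How is H8 shared between O8 and the carbon receiving it? At the transition state of the sulfur at more substituted carbon path, O8-H8 and C6-H8 are about equally far along, and O8-H8 and C7-H8 are about equally far along at the transition state of the sulfur at less substituted carbon path. On the oxygen side of the transfer, the two paths are about the same in the O8-H8 distance, the charge on O8 and the charge on H8, all at the transition state.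

Turn then to the two carbons of the old triple bond. What do the charges look like there? The route that puts sulfur on C7 shows a charge of -0.37 e on C6 at the transition state of the sulfur at more substituted carbon path beside a charge of -0.03 e on C7. The route that puts sulfur on C6 shows a charge of -0.17 e on C7 at the transition state of the sulfur at less substituted carbon path beside a charge of -0.23 e on C6. And on sulfur itself, the charge on S1 at the transition state of the sulfur at less substituted carbon path, 0.64 e, is more positive than that at the transition state of the sulfur at more substituted carbon path, 0.61 e.

What of the two products, measured against the starting pair? The reaction energy in electronic energy between the separate, relaxed molecules of the two sides at ωB97M-V/def2-TZVP//B3LYP-D3(BJ)/def2-SVP in the gas phase on the sulfur at less substituted carbon path, -31.1 kcal/mol, and that on the sulfur at more substituted carbon path, -30.4 kcal/mol, are about the same.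

One comparison remains for you to weigh against the gap above: the barrier in electronic energy above the separated molecules at B3LYP-D3(BJ)/def2-SVP in the gas phase on the sulfur at more substituted carbon path, 3.8 kcal/mol, is lower than that on the sulfur at less substituted carbon path, 9.1 kcal/mol.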